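`C/[CH:1]=[CH:3]\CO.N#Cc1cccc([C:6](=[O:10])[O:9][OH:7])c1>>C[C@@H:1]1[C@H:3](CO)[O:7]1.N#Cc1cccc([C:6]([OH:10])=[O:9])c1`

`C/[CH:1]=[CH:3]\Cl.N#Cc1cccc([C:6](=[O:10])[O:9][OH:7])c1>>C[C@H:1]1[C@@H:3](Cl)[O:7]1.N#Cc1cccc([C:6]([OH:10])=[O:9])c1`

Taken from left to right as drawn, each of the two reactions is an epoxidation of an alkene by a peracid (the Prilezhaev reaction).

The two reactions differ at one position: the hydroxymethyl member has a hydroxymethyl group on C3, and the chloro member has a chlorine atom there. The left-hand side of each holds two molecules. One is an alkene with a double bond between C1 and C3 and a methyl group on C1. The other is a peracid, a benzene ring bearing a cyano group and a peroxy acid group, in which C6 carries the carbonyl oxygen O10 and also O9, with O9 bonded to O7 and O7 bonded to H7. The right-hand side also holds two molecules: an epoxide, whose three-membered ring consists of C1, C3 and O7, and a carboxylic acid, in which C6 carries the carbonyl oxygen O9 and the hydroxyl oxygen O10, with the former H7 on O10.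

Across each reaction, C1-O7, C3-O7 and H7-O10 form, while O7-H7 and O7-O9 break. C1-C3 drops to a single bond, C6-O10 drops to a single bond, and O9-C6 rises to a double bond. The changed group stands directly on C3 on both sides: on an alkene carbon on the left and on a ring carbon bonded to O7 on the right. In the chloro member the chlorine atom is bonded to C3. In the hydroxymethyl member the methylene carbon is bonded to C3, and the hydroxyl oxygen stands two bonds from C3.

Structures are not part of the comparison: reactants and products are those optimised at B3LYP-D3(BJ)/def2-SVP for both levels; two reaction energies within 1.0 kcal/mol of each other are too close to call; otherwise the more negative one is named as the lower; one definition serves both members: right-hand side less left-hand side, taken between the separate, relaxed molecules of the two sides; the reaction energies compared are electronic ones, for the gas phase.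

The hydroxymethyl member has a reaction energy of -54.8 kcal/mol at B3LYP-D3(BJ)/def2-SVP, the chloro member one of -50.6 kcal/mol; the hydroxymethyl member's reaction energy is the lower of the two, by 4.2 kcal/mol.

The hydroxymethyl member's reaction energy at ωB97M-V/def2-TZVP amounts to -56.1 kcal/mol, the chloro member's to -52.4 kcal/mol: the hydroxymethyl member is lower in reaction energy by 3.7 kcal/mol.

The difference, the chloro member's reaction energy less the hydroxymethyl member's, is what a formal exchange would cost or give: the chloro member's reaction forwards together with the hydroxymethyl member's backwards.

The step from B3LYP-D3(BJ)/def2-SVP to ωB97M-V/def2-TZVP changes the reaction energy of the hydroxymethyl member by -1.3 kcal/mol and that of the chloro member by -1.8 kcal/mol; with its sign, the difference is +4.2 kcal/mol before and +3.7 kcal/mol after the change, 0.5 kcal/mol apart.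

For this class the count runs over 756 pairs, which draw on 492 reactions: the median shift of a reaction energy is 1.8 kcal/mol in size, the median change of a difference 0.2 kcal/mol; eight in ten differences change by 0.5 kcal/mol or less; a lower member is named at B3LYP-D3(BJ)/def2-SVP in 418 pairs; at ωB97M-V/def2-TZVP that member stays lower in 390, gives way in none, and the call is too close in 28; this pair was itself counted for the class.

For one more pair from the class, take the difference at ωB97M-V/def2-TZVP to be its value at B3LYP-D3(BJ)/def2-SVP: within 0.5 kcal/mol of that value eight times out of ten; the lower member stays the lower in 390 of 418 pairs that can be ranked; a difference changes by 0.2 kcal/mol in the median, a reaction energy on its own shifts by 1.8 kcal/mol: at least twice as much; whether either level is right in itself, these counts do not say.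

Carried over unchanged, this pair's difference would be off by 0.5 kcal/mol, within the 0.5 kcal/mol allowed; and the hydroxymethyl member keeps the lower reaction energy from B3LYP-D3(BJ)/def2-SVP to ωB97M-V/def2-TZVP.

How often such an estimate holds was counted on some computed cases of the class; for further cases it may hold less often.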